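The question: in the step `O=[C:1]([CH:9]=[N+:5]=[N-:6])[CH2:2]Cc1ccc(C(F)(F)F)cc1>>[N:6]#[N:5].O=[C:1]=[CH:9][CH2:2]Cc1ccc(C(F)(F)F)cc1`, what are the molecules on each side, and which bonds between the labelled atoms are new and which are gone? C1 is a carbonyl carbon; it bears the oxygen and is bonded to two carbons, C9 and C2. C9 bears one hydrogen and the diazo group, in which N5 is the inner nitrogen, with a formal positive charge, and N6 the terminal nitrogen, with a formal negative charge. C2 is a methylene carbon; its other carbon neighbour is a second methylene group, and that group carries a benzene ring with a trifluoromethyl group in the para position. The step drawn here, read from left to right, is a Wolff rearrangement. The left side is one molecule, the diazo ketone `[N-:6]=[N+:5]=[CH:9][C:1](=O)[CH2:2]Cc1ccc(C(F)(F)F)cc1`. The right side is two molecules: dinitrogen `[N:6]#[N:5]` and the ketene `O=[C:1]=[CH:9][CH2:2]Cc1ccc(C(F)(F)F)cc1`. On the product side C2-C9 is a new bond: C2 passes from C1 to C9. C2-C1 breaks. C9-N5 breaks as well, and the two nitrogens leave as the dinitrogen molecule, with no bond to carbon. The N5-N6 link, drawn double on the left, is drawn triple on the right. C1-C9, drawn single on the left, rises to a double bond. In the ketene, C1 has two neighbours, the oxygen and C9, with a double bond to each. C9 bears one hydrogen and C2. The formal charges of the diazo group are gone: both product molecules are drawn with none. The energies are electronic, in the gas phase; a reaction energy is the difference between the separate, relaxed molecules of the two sides; the two levels differ in how the energy is computed, not in the structures: the geometries are those of B3LYP-D3(BJ)/def2-SVP. This step's reaction energy reads -22.9 kcal/mol at B3LYP/def2-SVP and -20.6 kcal/mol at B3LYP-D3(BJ)/def2-SVP; that is a shift of +2.3 kcal/mol. Within the class, over 110 counted steps, the median shift is +3.0 kcal/mol, with eight of ten between +2.1 kcal/mol and +3.8 kcal/mol; this step, one of those counted, lies inside that span. Given a further step of the class, its reaction energy at B3LYP/def2-SVP plus 3.0 kcal/mol stands for the one at B3LYP-D3(BJ)/def2-SVP, give or take 0.9 kcal/mol, as far as that span reaches from the median; such a margin covers the move from one level to the other and says nothing of the error left at the second. Worked on this step, -22.9 kcal/mol plus 3.0 kcal/mol makes -19.9 kcal/mol; at B3LYP-D3(BJ)/def2-SVP the calculation gives -20.6 kcal/mol; the two values lie 0.7 kcal/mol apart, inside the margin. For steps of this kind the more reliable ωB97M-V/def2-TZVP puts the reaction energy about 11 kcal/mol lower than B3LYP-D3(BJ)/def2-SVP does, which would make it about -32 kcal/mol for this step.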